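Which bonds in the step `C[C@]1(Cl)C[C@@H:6]2[C:4](=O)[O:3][C@H:8]1[CH:7]=[CH:5]2>>O=[C:4]=[O:3].C[C@]1(Cl)C[CH:6]=[CH:5][CH:7]=[CH:8]1` are gone on the product side, which are new, and between which labelled atoms? C8 carries a hydrogen, the ring oxygen O3, the alkene carbon C7 and the ring carbon that bears the chlorine and the methyl group; C6 carries a hydrogen, the carbonyl carbon C4, the alkene carbon C5 and a methylene group. As drawn, from left to right, this step is a retro-Diels-Alder loss of carbon dioxide from the bicyclic adduct of a 2-pyrone and an alkene. The reactant, `C[C@]1(Cl)C[C@H:6]2[CH:5]=[CH:7][C@@H:8]1[O:3][C:4]2=O`, is a bicyclic lactone with C6 and C8 as its bridgeheads, linked by three bridges: C4 with O3, C5 with C7, and the methylene group with the chlorine-bearing carbon. On the product side stand two separate molecules. Carbon dioxide, `O=[C:4]=[O:3]`, holds C4, O3 and the former carbonyl oxygen. The other product, `C[C@@]1(Cl)[CH:8]=[CH:7][CH:5]=[CH:6]C1`, is a chloro-methyl cyclohexadiene with a six-membered carbon ring. Two bonds break: C6-C4 and C8-O3. No new bond joins atoms that were apart in the reactant. C6-C5 rises to a double bond, and C7-C8 rises to a double bond, while C5-C7 drops to a single bond. O3-C4 rises to a double bond. The geometries come from B3LYP-D3(BJ)/def2-SVP and stay the same at both levels; a reaction energy is the difference between the separate, relaxed molecules of the two sides; the comparison is of electronic energies in the gas phase. For this step the calculation gives a reaction energy of -4.9 kcal/mol at M06-2X/def2-TZVP and of -3.3 kcal/mol at ωB97M-V/def2-TZVP; the shift is +1.6 kcal/mol. For this class (384 counted steps), the median shift is +1.8 kcal/mol and eight of ten fall between +1.4 kcal/mol and +2.4 kcal/mol; this step, one of those counted, lies inside that span. As to a further step of the class, the estimate of the reaction energy at ωB97M-V/def2-TZVP is the value at M06-2X/def2-TZVP plus 1.8 kcal/mol; the margin is 0.6 kcal/mol, that span's farthest reach from its median; that margin is on the change of level alone. On this step: -4.9 kcal/mol plus 1.8 kcal/mol gives -3.1 kcal/mol; the value computed at ωB97M-V/def2-TZVP is -3.3 kcal/mol; the difference, 0.2 kcal/mol, is inside the margin.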